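I start with what is drawn: `C[C:8]([O:3][C@@H:9](c1ccccn1)[CH:5]=[CH2:2])=[CH2:4]`. O3 links two carbons. C9 carries a pyridine ring and the vinyl group made of C5 and C2. C8 carries a methyl group and the methylene end C4. The product is `C[C:8](=[O:3])[CH2:4][CH2:2]/[CH:5]=[CH:9]/c1ccccn1`. So C4-C2 forms. O3-C9 breaks. C8-O3 rises to a double bond, and so does C9-C5. C4-C8 drops to a single bond, and so does C5-C2. The reacting atoms form a ring of six at the saddle point, and its shape is a boat.

What would one expect from this alone? The forecaster reasoned that trading a carbon-carbon double bond for a carbonyl should release energy. It reasoned further that the new alkene next to the pyridine ring would add a bonus that the reactant lacks. For the barrier, the forecaster thought that the boat would cost extra over a chair. It reasoned that the ring on C9 should give back part of that cost by stabilising the character developing there.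

Now I need numbers, and a convention: barriers are counted from the reactant at its lowest located minimum; unless something else is named they are given in electronic energy, in the gas phase, at ωB97M-V/def2-TZVP//B3LYP-D3(BJ)/def2-SVP. For this saddle point the calculation finds a barrier in electronic energy above the reactant at its lowest located minimum at ωB97M-V/def2-TZVP//B3LYP-D3(BJ)/def2-SVP in the gas phase that comes to 33.9 kcal/mol. The blind forecast of 33.0 kcal/mol for the barrier in electronic energy above the reactant at its lowest located minimum at ωB97M-V/def2-TZVP//B3LYP-D3(BJ)/def2-SVP in the gas phase came out 0.9 kcal/mol too low, which counts as a hit. On the energy of the whole step, the blind forecast of -22.0 kcal/mol for the reaction energy in electronic energy between the separate, relaxed molecules of the two sides at ωB97M-V/def2-TZVP//B3LYP-D3(BJ)/def2-SVP in the gas phase came out 0.3 kcal/mol too low, which counts as a hit.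

Next question: which kind of energy do I mean? Zero-point energy is the vibrational energy that a molecule keeps even in its lowest vibrational state. I add it, and going from electronic energy to electronic energy with zero-point energy at B3LYP-D3(BJ)/def2-SVP in the gas phase lowers the barrier, counted from the reactant at its lowest located minimum, by 1.5 kcal/mol. Thermal terms come next, and going from electronic energy to enthalpy at B3LYP-D3(BJ)/def2-SVP in the gas phase lowers the barrier, counted from the reactant at its lowest located minimum, by 1.7 kcal/mol. I go on to free energy, where going from electronic energy to free energy (harmonic, 1 atm) at B3LYP-D3(BJ)/def2-SVP in the gas phase moves the barrier, counted from the reactant at its lowest located minimum, by 0.7 kcal/mol, which counts as about the same.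

Then the starting point of the count. From another zero, the same saddle point has a barrier in electronic energy above the minimum at the reactant end of the path at ωB97M-V/def2-TZVP//B3LYP-D3(BJ)/def2-SVP in the gas phase that comes to 27.1 kcal/mol.

I go back to the usual zero for the final kind of energy. With the low modes treated differently and the standard state changed, I arrive at a barrier in free energy (low modes after Grimme, 1 M) above the reactant at its lowest located minimum at ωB97M-V/def2-TZVP//B3LYP-D3(BJ)/def2-SVP in the gas phase that comes to 32.9 kcal/mol.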